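How far along its path does the saddle point of this step lie, and where does that place it among the steps of its class?

At the reactant end of the path, before any bond has started to change, the two molecules are still unbonded to each other, and the whole step reads `C[Si](C)(C)[N:8]=[N+:3]=[N-:2].CN(C)[CH:4]=[CH2:7]>>CN(C)[C@H:4]1[N:8]([Si](C)(C)C)[N:3]=[N:2][CH2:7]1`. As drawn, from left to right, this step is a 1,3-dipolar cycloaddition of an azide to an alkene.

The azide is `C[Si](C)(C)[N:8]=[N+:3]=[N-:2]`. Its three nitrogens form an open chain, N8, N3, N2, with N3 in the centre. N8 is doubly bonded to N3, and N3 is doubly bonded to N2; N3 carries a formal positive charge and N2 a formal negative one. N8, at one end of the chain, bears a trimethylsilyl group through its silicon atom. N2, at the other end, bears no substituent. The alkene is `CN(C)[CH:4]=[CH2:7]`. Its double bond joins C4 and C7. C4 bears a dimethylamino group, attached through the amino nitrogen, and one hydrogen. C7 is a methylene end with two hydrogens and no other group.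

Now the changes in bonding. Two bonds form: N8-C4 forms at one end of the azide chain, and N2-C7 forms at the other. No bond is drawn as breaking outright. N8-N3 drops to a single bond. C4-C7 drops to a single bond. Between N3 and N2 the drawing has a double bond on both sides of the arrow.

The product is `CN(C)[C@H:4]1[N:8]([Si](C)(C)C)[N:3]=[N:2][CH2:7]1`, and it carries no formal charges. Its ring has five atoms, in the order C4, N8, N3, N2, C7, and C7 is joined back to C4. N8 now has three single bonds, to silicon, to N3 and to C4. N3 bears no substituent, and N2 is bonded to C7, which stays a methylene group, now within the ring. C4 keeps its dimethylamino group and its hydrogen, and it is drawn as a stereocentre. The trimethylsilyl and dimethylamino groups thus stand on neighbouring ring atoms.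

Between the two ends lies the saddle point, where the reacting atoms form a ring of five atoms. How far have N8-C4 and N2-C7 come at that point?

How far a bond has come means the share that it has made of its change in Wiberg bond order between the path's two ends; energies are electronic, at B3LYP-D3(BJ)/def2-SVP, in the gas phase, counted from the complex of the two partners. 19.9 kcal/mol up to the saddle point, -13.4 kcal/mol from end to end of the path. At the saddle point N8-C4 measures 2.35 Å (bond order 0.23) and N2-C7 measures 1.95 Å (bond order 0.50). On the mean the two forming bonds have come 37% of their way at the saddle point; the 434 steps of its class computed alike show a median of 35%, eight of ten between 26% and 39%: this step lies inside that span. Cut in two at their median reaction energy, -21.0 kcal/mol, these steps part so: the more downhill half has its saddle points at a median of 34%, the other half at 37%: in this class the bonds have come less far at the saddle points of the more downhill steps; this step is of the less downhill half. Its class beside two others computed alike, in the order of their median reaction energies; each gives that median and the median of how far the bonds have come at the saddle points: a 1,3-dipolar cycloaddition of a nitrone to an alkyne, 223 steps: -43.3 kcal/mol, 31%; this step's class, 434 steps: -21.0 kcal/mol, 35%; a retro-hetero-Diels-Alder loss of carbon dioxide from a 3,6-dihydro-2-pyranone to a diene, 409 steps: -0.4 kcal/mol, 53%. A next step of this step's class has 9 points to allow for around the class's median: eight of ten or more of its steps keep within that; less far the more downhill that next step is.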